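Bonds to make and break, read off `C/C(c1ccncc1)=[C:5]1/[CH2:4][C:7](=O)[O:2]1>>CC(c1ccncc1)=[C:5]=[O:2].O=[C:7]=[CH2:4]`: C4-C5 breaks, C7-O2 breaks, C4-C7 rises to a double bond and O2-C5 rises to a double bond.

The step drawn here, read from left to right, is a [2+2] cycloreversion of a 4-alkylidene beta-lactone to two ketenes.

Note to self on the left side: it is one molecule, built on a ring of four atoms, three carbons and one oxygen. C7 is the carbonyl carbon of the lactone, and O2 is its ester oxygen. C4 is a methylene carbon, bonded to C7 on one side and C5 on the other. C5 is the ring carbon on the far side of O2, and it carries the alkylidene group: an exocyclic double bond to a carbon that bears a methyl group and a pyridine ring, attached at the ring position across from the pyridine nitrogen. The right side is two separate molecules, both ketenes. One is the substituted ketene: O2 is its oxygen, C5 its central carbon, and its end carbon bears the methyl group and the pyridine ring. The other is the unsubstituted ketene: C7 is its central carbon, carrying the old carbonyl oxygen, and C4 is its methylene end. Worth remembering when drawing this: C4-C5 and C7-O2 are opposite edges of the ring, and nothing links the two molecules on the right.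

Both reaction energies are differences between the separate, relaxed molecules of the two sides, product side less reactant side; a single level serves throughout, B3LYP-D3(BJ)/def2-SVP in the gas phase, for geometries and harmonic frequencies too; the class is one in which one molecule becomes two; free energies are for ideal gases at 298.15 K, each species at 1 atm. The correction of this step is -16.0 kcal/mol: its reaction energy is 28.2 kcal/mol in electronic energy and 12.2 kcal/mol in free energy. By itself the entropy term is -12.4 kcal/mol: each of the two products has translation and rotation of its own, where the one reactant had a single share; zero-point energy and thermal enthalpy make up the other -3.6 kcal/mol of the correction. Class aside, over 8,144 computed steps in which one molecule becomes two, none larger than 24 non-hydrogen atoms, the middle one of the corrections is -15.1 kcal/mol; four in five stay between -17.1 kcal/mol and -13.3 kcal/mol; for a similar step of a class not counted here: take 15.1 kcal/mol off its electronic reaction energy; margin 2.0 kcal/mol. The margin is too narrow for some kinds of splitting, though, which take off about 18 kcal/mol. In this one class 54 steps are counted: median correction -17.2 kcal/mol, four fifths of them between -17.7 kcal/mol and -16.9 kcal/mol; this step lies over that range. To estimate the reaction energy in free energy of a further step of this class, take 17.2 kcal/mol off its electronic reaction energy and allow 0.5 kcal/mol (how far that range reaches from its median); a margin here is on the correction alone, not on the reaction energy's own accuracy. This step by the coarser rule: 13.1 kcal/mol, against 12.2 kcal/mol from the calculation, a gap of 0.9 kcal/mol, inside that rule's margin of 2.0 kcal/mol. With the class known, 28.2 kcal/mol less 17.2 kcal/mol comes to 11.0 kcal/mol, which leaves 1.2 kcal/mol to the computed 12.2 kcal/mol, outside the class's margin of 0.5 kcal/mol; of the two the rule by the count of molecules lands nearer.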